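Two bonds have to form and one has to break in `CCS[Si:5]C.CC[SiH3:7]>>CCS[Si@H:5](C)[SiH2:7]CC`: Si5-Si7 and Si5-H7 form, Si7-H7 breaks.

On the left stand two molecules. In `CCS[Si:5]C` the atom Si5 is bonded to two atoms, the carbon of a methyl group and a sulfur that bears an ethyl group. In `CC[SiH3:7]` the atom Si7 is bonded to an ethyl group and three hydrogens, and H7 is the one of those three that moves. On the right stands a single molecule, `CCS[Si@H:5](C)[SiH2:7]CC`. There Si5 is bonded to four atoms: the methyl carbon, the sulfur, Si7 and the former H7. Si7 still bears its ethyl group and two hydrogens, so both new bonds end on Si5 and H7 has passed from one silicon to the other. The sulfur stays on Si5 and the ethyl group stays on Si7 in all the structures, and no bond to either of them stands among those that change.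

As drawn, from left to right, this step is an insertion of a silylene into the Si-H bond of a hydrosilane. The silylene in this step bears a group bonded through sulfur on its silicon.

To trace H7 from Si7 to Si5, two conventions are needed. Here the level is B3LYP-D3(BJ)/def2-SVP in the gas phase, energies are told in electronic energy and a barrier is measured from the complex of the two partners, save where something else is named. The charges are IAO charges and the bond orders are of Wiberg's kind, in the IAO basis.

The atoms to look at are Si5, Si7 and H7, and with them the three distances between them, each with its bond order. At 26% of the stretch of the path in which the bonds change, the electronic energy at B3LYP-D3(BJ)/def2-SVP in the gas phase is 6.5 kcal/mol above the complex of the two partners, with Si5-Si7 at 2.88 Å (bond order 0.19), Si5-H7 at 1.93 Å (0.23), Si7-H7 at 1.52 Å (0.72).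

Where on this path does the transition state lie? 70% of the stretch of the path in which the bonds change lies before the transition state.

And how far have Si5-Si7, Si5-H7 and Si7-H7 come in their change at that place? At the transition state the three forming and breaking bonds stand, on average, at 57% of their change in bond order; under 40% counts as early and over 60% as late, so it is central; the per cent of the stretch measures something else, the place on the way.

How high does the transition state stand? The calculation gives a barrier that comes to 12.9 kcal/mol above the complex of the two partners, in electronic energy at B3LYP-D3(BJ)/def2-SVP in the gas phase. Beside it stands a barrier that comes to 10.6 kcal/mol above the complex of the two partners, in electronic energy at ωB97M-V/def2-TZVP//B3LYP-D3(BJ)/def2-SVP in the gas phase. The path has a single stage.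

Now look at Si7-H7, the bond that has to break, beside Si5-Si7 and Si5-H7, the two that have to form. At 97% of the stretch of the path in which the bonds change, the electronic energy at B3LYP-D3(BJ)/def2-SVP in the gas phase is 2.8 kcal/mol above the complex of the two partners, with Si5-Si7 at 2.36 Å (bond order 0.88), Si5-H7 at 1.54 Å (0.88), Si7-H7 at 2.34 Å (0.05). The point at 97% of that stretch is not the path's end: its energy stands 35.8 kcal/mol above the minimum at the product end of the path. For the step, the calculation finds a reaction energy of -33.0 kcal/mol between the minima at the two ends of the path, in electronic energy at B3LYP-D3(BJ)/def2-SVP in the gas phase.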